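Notes to self on the methyl/aminooxy swap, `C[CH:6]([CH3:3])[CH:4](N)[O:8]N>>C[CH:6]([O:8]N)[CH:4](N)[CH3:3]`. Seeing the two structures, the forecaster thought of two neighbouring groups that would trade places across the central carbon-carbon bond in a single motion. That is as far as a name goes; the rest is reading the drawing.

What the drawing says. In `C[CH:6]([CH3:3])[CH:4](N)[O:8]N` the carbon C4 carries the amino group and the aminooxy group, the latter through O8. Its neighbour C6 carries two methyl groups, one of which is C3. In `[CH3:3][CH:4](N)[CH:6](C)[O:8]N` the aminooxy group sits on C6 and the methyl carbon C3 sits on C4, next to the amino group. Four bonds change. C4-C3 forms and C6-O8 forms. C6-C3 breaks and C4-O8 breaks. The reacting atoms C3, C4, C6 and O8 make up a ring of four atoms at the transition state.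

The forecast, kept short. The forecaster reasoned that both migrating groups would have to pass through bridging positions over the central bond. It expected the methyl carbon to sit roughly midway between the two carbons, with both of its partial bonds expected to be stretched compared with an ordinary single bond. The forecaster judged that the oxygen bridge should be the cheaper one, since a lone pair could hold on to both carbons. The forecaster thought the methyl bridge would be costly, since neither carbon would have a free orbital to help, so the barrier was expected to be high compared with usual pericyclic values. The forecaster assumed that the step would cost or release almost nothing overall, so the transition state should lie near the midpoint. It expected the two bonds to the methyl carbon to be of nearly equal length, and it guessed the forming one to be slightly the shorter because the oxygen shift was expected to run somewhat ahead.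

Now the computed geometry, starting with the methyl carbon. For reference, the optimised minima have C6-C3 at 1.53 Å at the reactant end of the path and C4-C3 at 1.53 Å at the product end of the path. At the saddle point the forming bond appears as C4-C3 at 2.20 Å at the transition state. On that distance, the forecast of 2.05 Å for C4-C3 came out 0.15 Å too short, which counts as a hit. The breaking partner is C6-C3 at 2.14 Å. The forecast of 2.10 Å for C6-C3 came out 0.04 Å too short, which counts as a hit. The guess that the forming bond would be the shorter did not hold, though: it is slightly the longer.

Then the oxygen side. The starting structure has C4-O8 at 1.45 Å at the reactant end of the path, and the end structure has C6-O8 at 1.43 Å at the product end of the path. The saddle point shows C4-O8 at 2.42 Å at the transition state and C6-O8 at 2.10 Å.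

How far has each bond come? A convention to write down once: charges are IAO charges and bond orders are Wiberg bond orders in the IAO basis, at B3LYP-D3(BJ)/def2-SVP. For the two breaking bonds, C4-O8 has made 94% of its change in bond order at the transition state, and C6-C3 has made 63% of its change in bond order. For the two forming bonds, C4-C3 has made 29% of its change in bond order, and C6-O8 has made 27% of its change in bond order. As for the sequence, along the path C6-C3 lags behind C4-O8, and along the path C4-O8 changes before C6-O8. Also worth keeping: the path runs in one stage. The oxygen charge goes with this, from O8 with a charge of -0.36 e at the reactant end of the path to O8 with a charge of -0.60 e at the transition state. The methyl carbon goes from C3 with a charge of -0.38 e at the reactant end of the path to C3 with a charge of -0.50 e at the transition state. Averaging is done for me: on average the four forming and breaking bonds stand at 53% of their change in bond order. Where the saddle point lies on the path: the blind forecast that the transition state would be central holds: the saddle point is central.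

Last, the energies. The convention for these: what follows is electronic energy at ωB97M-V/def2-TZVP on geometries from B3LYP-D3(BJ)/def2-SVP in the gas phase wherever nothing else is named, with each barrier counted from the minimum at the reactant end of the path. Between the two ends the calculation finds a reaction energy of 4.1 kcal/mol in electronic energy between the minima at the two ends of the path at ωB97M-V/def2-TZVP//B3LYP-D3(BJ)/def2-SVP in the gas phase. At this level the step is more uphill than the forecaster assumed. Two other functionals for the height of the saddle point, to see the spread. One gives a barrier in electronic energy above the minimum at the reactant end of the path at B3LYP-D3(BJ)/def2-SVP in the gas phase that comes to 88.2 kcal/mol. Another gives a barrier in electronic energy above the minimum at the reactant end of the path at M06-2X/def2-TZVP//B3LYP-D3(BJ)/def2-SVP in the gas phase that comes to 95.6 kcal/mol. The reference value is a barrier in electronic energy above the minimum at the reactant end of the path at ωB97M-V/def2-TZVP//B3LYP-D3(BJ)/def2-SVP in the gas phase that comes to 94.7 kcal/mol. For the height, then, the blind forecast of 52.0 kcal/mol for the barrier in electronic energy above the minimum at the reactant end of the path at ωB97M-V/def2-TZVP//B3LYP-D3(BJ)/def2-SVP in the gas phase came out 42.7 kcal/mol too low.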